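In the step `C[C:2](=O)[C@@H:9](C)/[C:6](C)=[CH:3]/C>>C[C:2](=O)[C@H:3](C)/[C:6](C)=[CH:9]/C`, which bonds change, how high is the barrier, and what does the transition state look like?

The forecaster could see the two structures, the bonds that change, the level and the medium; it could see no number of the calculation. The structures as drawn are these. C2 is the carbonyl carbon of an acetyl group and is bonded to C9. C9 carries a methyl group and a hydrogen and is bonded to C6. C6 carries a methyl group and is double-bonded to C3, and C3 carries a methyl group and a hydrogen. In the product C2 is bonded to C3 and the double bond lies between C6 and C9, so the acetyl group has moved across the three carbons C9, C6 and C3. C2-C3 forms and C9-C2 breaks. C9-C6 rises to a double bond and C6-C3 drops to a single bond. At the transition state the reacting atoms form a ring of four atoms.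

The forecaster reasoned that the two sides differed in nothing but a swapped stereodescriptor. It concluded that the step would be degenerate. It argued that the transition state should then lie at the midpoint with the breaking and forming bonds equal in length. The forecaster concluded that the position would be central by symmetry.

For the height, the forecaster judged that a thermal shift of this kind would be hard. It reasoned that a concerted suprafacial path with retention would be orbitally unfavourable. The system would then have to twist the acyl group or pass through a loose geometry with the acyl fragment weakly held to both allyl termini. Bonding at the transition state should be feeble either way. The forecaster expected the cost to be a carbon-carbon single bond's worth minus what the delocalized allyl and acyl fragments recovered. It expected the oxygen and the methyl groups to help somewhat. The forecaster guessed a figure for the barrier on this reasoning. It expected both partial bonds to be long and guessed one figure for the two of them.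

The energies come next, and barriers are counted from the minimum at the reactant end of the path; unless something else is named they are given in electronic energy, in the gas phase, at M06-2X/def2-TZVP//B3LYP-D3(BJ)/def2-SVP. The step has a reaction energy in electronic energy between the minima at the two ends of the path at M06-2X/def2-TZVP//B3LYP-D3(BJ)/def2-SVP in the gas phase that comes to 0.0 kcal/mol. In the calculation, the barrier in electronic energy above the minimum at the reactant end of the path in the gas phase, always with the saddle point and the minima on both sides as optimised at B3LYP-D3(BJ)/def2-SVP, comes to 56.0 kcal/mol at B3LYP-D3(BJ)/def2-SVP, 56.9 kcal/mol at ωB97M-V/def2-TZVP and 55.3 kcal/mol at M06-2X/def2-TZVP. The blind forecast of 50.0 kcal/mol for the barrier in electronic energy above the minimum at the reactant end of the path at M06-2X/def2-TZVP//B3LYP-D3(BJ)/def2-SVP in the gas phase lies 5.3 kcal/mol under the calculated value.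

Now the geometry. The bond that breaks shows C9-C2 measuring 1.54 Å at the reactant end of the path and C9-C2 measuring 1.96 Å at the transition state. The forecast of 2.25 Å for C9-C2 is 0.29 Å longer than the calculated value. The bond that forms has C2-C3 measuring 1.54 Å at the product end of the path and C2-C3 measuring 1.96 Å at the transition state. The forecast of 2.25 Å for C2-C3 is 0.29 Å longer than the calculated value. Side by side, C2-C3 at the transition state, 1.96 Å, and C9-C2, 1.96 Å, are about the same.

Bond orders and charges describe the same structures, and charges are IAO charges and bond orders are Wiberg bond orders in the IAO basis, at B3LYP-D3(BJ)/def2-SVP. The two bonds to C2 carry a C2-C3 bond order of 0.45 at the transition state and a C9-C2 bond order of 0.45. The two bonds to C6 carry a C9-C6 bond order of 1.22 and a C6-C3 bond order of 1.22. The carbonyl carbon has 0.39 e on C2 at the reactant end of the path and 0.36 e on C2 at the transition state. The carbon it leaves has -0.14 e on C9 at the reactant end of the path and -0.18 e on C9 at the transition state. The carbon it joins has -0.15 e on C3 at the reactant end of the path and -0.18 e on C3 at the transition state.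

What remains is the position of the transition state on the path. C2-C3 has covered 47% of the way to its product bond order, and C9-C2 has covered 53% of the way to its product bond order. The two forming and breaking bonds have made 50% of their change in bond order on average. Along the path the bonds change in one stage. The blind forecast that the transition state would be central holds: this is a central transition state.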